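`C[S@@:8](=[O:6])[C:3](C)(CC#N)[CH3:7]`

Sulfur S8 carries a methyl group and the oxygen O6, and it is bonded to C3. C3 has no hydrogen of its own. Its four neighbours are S8, a methyl group, a methylene that leads on to the cyano group, and C7, a methyl carbon that bears the hydrogen H7. O6 and H7 thus sit on different arms of one molecule: O6 on sulfur, H7 on a carbon next to C3.

The reaction as drawn is `C[S@@:8](=[O:6])[C:3](C)(CC#N)[CH3:7]>>C[S:8][OH:6].C[C:3](CC#N)=[CH2:7]`. H7-O6 forms. H7-C7 breaks, and so does C3-S8. C7-C3 rises to a double bond, and S8-O6 drops to a single bond. Sulfur departs with its methyl group, O6 and H7 as `CSO`, and the carbon skeleton stays behind as `C=C(C)CC#N`, with the cyano group still in place.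

As drawn, from left to right, this step is a sulfoxide syn elimination.

How high is the saddle point of this step, from which minimum is that height counted, and what becomes of the number when the level changes?

Any height needs a reference, and here unless something else is named, barriers are counted from the reactant at its lowest located minimum and given in electronic energy, in the gas phase, at ωB97M-V/def2-TZVP//B3LYP-D3(BJ)/def2-SVP. For this saddle point the calculation finds a barrier that comes to 34.7 kcal/mol above the reactant at its lowest located minimum, in electronic energy at ωB97M-V/def2-TZVP//B3LYP-D3(BJ)/def2-SVP in the gas phase.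

Which other start does the path offer? Followed down from the saddle point towards the reactant, the path ends in a minimum, and that minimum is a starting point of its own. Counted from there, the same saddle point stands as a barrier that comes to 33.0 kcal/mol above the minimum at the reactant end of the path, in electronic energy at ωB97M-V/def2-TZVP//B3LYP-D3(BJ)/def2-SVP in the gas phase.

Next comes the level. The structures stay as they are, and only the energy evaluated on them changes. What does each level make of them? In this step, one set of structures, the saddle point and the minima on both sides as optimised at B3LYP-D3(BJ)/def2-SVP, gives a barrier in electronic energy above the reactant at its lowest located minimum in the gas phase of 22.3 kcal/mol at B3LYP-D3(BJ)/def2-SVP, 30.5 kcal/mol at M06-2X/6-31G(d), 24.7 kcal/mol at PBE0-D3(BJ)/def2-SVP, 29.9 kcal/mol at ωB97X-D/6-311+G(d,p) and 34.7 kcal/mol at ωB97M-V/def2-TZVP.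

The level that produced those structures serves as the reference for a shift. Going from B3LYP-D3(BJ)/def2-SVP to M06-2X/6-31G(d)//B3LYP-D3(BJ)/def2-SVP, in electronic energy in the gas phase, raises the barrier, counted from the reactant at its lowest located minimum, by 8.2 kcal/mol. In the same way, going from B3LYP-D3(BJ)/def2-SVP to PBE0-D3(BJ)/def2-SVP//B3LYP-D3(BJ)/def2-SVP, in electronic energy in the gas phase, raises the barrier, counted from the reactant at its lowest located minimum, by 2.4 kcal/mol. Likewise, going from B3LYP-D3(BJ)/def2-SVP to ωB97X-D/6-311+G(d,p)//B3LYP-D3(BJ)/def2-SVP, in electronic energy in the gas phase, raises the barrier, counted from the reactant at its lowest located minimum, by 7.6 kcal/mol.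

Where does the step lead? The step has a 3.2 kcal/mol reaction energy between the minima at the two ends of the path, in electronic energy at B3LYP-D3(BJ)/def2-SVP in the gas phase. It also has an 11.7 kcal/mol reaction energy between the minima at the two ends of the path, in electronic energy at ωB97M-V/def2-TZVP//B3LYP-D3(BJ)/def2-SVP in the gas phase.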